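Let us start with what stands on the board. The diene `Cl[C:6]1=[CH:9][CH:1]=[CH:5]C1` is a five-membered carbon ring, and its chlorine sits directly on C6, one end of the diene unit; the other end, C5, carries only a hydrogen. Between C5 and C6, on the far side of the ring, there is a methylene group that takes no part. The partner `O=C[C:8](F)=[CH2:2]` has a double bond with an unsubstituted methylene end, C2, while C8 bears both the fluorine and the aldehyde group.

The product is `O=C[C@@:8]1(F)[C@H:5]2C[C@:6](Cl)([CH:9]=[CH:1]2)[CH2:2]1`. Reading the labels across, C6-C2 forms and C5-C8 forms. The chlorinated carbon thus joins the methylene end, and C5 joins the carbon with fluorine and aldehyde. Within the diene, C6-C9 drops to a single bond, C1-C5 drops to a single bond, and C9-C1 rises to a double bond. In the other partner, C2-C8 drops to a single bond. At the saddle point the reacting atoms form a ring of six atoms, the approach is exo, and the diene is s-cis.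

Now we need an energy, and with it a convention: energies are given in electronic energy at B3LYP-D3(BJ)/def2-SVP in the gas phase, unless something else is named, and a barrier is counted from the separated molecules. The saddle point and the minima on both sides were optimised at that level, and every other level is a single point on those structures. How high is the barrier, and how does the number depend on the level we quote?

We begin with the dispersion term: at B3LYP-D3(BJ)/def2-SVP, in electronic energy, the D3(BJ) dispersion term lowers the barrier, counted from the separated molecules, by 9.6 kcal/mol. Next, the same functional name with another basis set: set against B3LYP-D3(BJ)/def2-SVP, B3LYP/6-31G(d)//B3LYP-D3(BJ)/def2-SVP raises the barrier, counted from the separated molecules, by 9.3 kcal/mol, both in electronic energy in the gas phase (this shift includes the effect of dropping the dispersion correction). Then we change to a different family: set against B3LYP-D3(BJ)/def2-SVP, M06-2X/6-311+G(d,p)//B3LYP-D3(BJ)/def2-SVP raises the barrier, counted from the separated molecules, by 3.4 kcal/mol, both in electronic energy in the gas phase. The last family comes with two basis sets. With the first of them, set against B3LYP-D3(BJ)/def2-SVP, ωB97X-D/6-311+G(d,p)//B3LYP-D3(BJ)/def2-SVP raises the barrier, counted from the separated molecules, by 6.4 kcal/mol, both in electronic energy in the gas phase. With the second, set against B3LYP-D3(BJ)/def2-SVP, ωB97X-D/def2-SVP//B3LYP-D3(BJ)/def2-SVP raises the barrier, counted from the separated molecules, by 4.8 kcal/mol, both in electronic energy in the gas phase.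

With the shifts on the board, we write the barriers themselves beside them: the barrier in electronic energy above the separated molecules in the gas phase, always with the saddle point and the minima on both sides as optimised at B3LYP-D3(BJ)/def2-SVP, comes to 5.7 kcal/mol at B3LYP-D3(BJ)/def2-SVP, 15.0 kcal/mol at B3LYP/6-31G(d), 15.3 kcal/mol at B3LYP/def2-SVP, 9.2 kcal/mol at M06-2X/6-311+G(d,p), 12.2 kcal/mol at ωB97X-D/6-311+G(d,p) and 10.6 kcal/mol at ωB97X-D/def2-SVP.

What about the energy of the whole step? At the geometry's own level we find a reaction energy of -29.7 kcal/mol in electronic energy between the separate, relaxed molecules of the two sides at B3LYP-D3(BJ)/def2-SVP in the gas phase. The computed value next in our order is a reaction energy of -21.0 kcal/mol in electronic energy between the separate, relaxed molecules of the two sides at B3LYP/def2-SVP//B3LYP-D3(BJ)/def2-SVP in the gas phase. After that we write a reaction energy of -21.9 kcal/mol in electronic energy between the separate, relaxed molecules of the two sides at B3LYP/6-31G(d)//B3LYP-D3(BJ)/def2-SVP in the gas phase. The following entry on the board is a reaction energy of -33.8 kcal/mol in electronic energy between the separate, relaxed molecules of the two sides at M06-2X/6-311+G(d,p)//B3LYP-D3(BJ)/def2-SVP in the gas phase. For the last family the calculation gives a reaction energy of -33.1 kcal/mol in electronic energy between the separate, relaxed molecules of the two sides at ωB97X-D/6-311+G(d,p)//B3LYP-D3(BJ)/def2-SVP in the gas phase and a reaction energy of -36.0 kcal/mol in electronic energy between the separate, relaxed molecules of the two sides at ωB97X-D/def2-SVP//B3LYP-D3(BJ)/def2-SVP in the gas phase.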